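Look at the ether `COC(C)C` with me, and then at its labelled form, `C[CH:4]([O:9][CH3:6])[CH3:2]`. What sits where? O9 joins two carbon atoms: C6, a methyl carbon that carries H6, and C4, a carbon with one hydrogen and two methyl groups. One of those methyl groups is C2. So the reacting atoms run in a chain, H6 on C6, then O9, then C4, then C2.

Now read the products, `[CH2-:6][O+:9]=[CH:4]C` and `[CH4:2]`. What has to happen? H6 leaves its carbon: C6-H6 breaks. The methyl group leaves C4: C4-C2 breaks. The two fragments meet, and C2-H6 forms, which gives methane. What remains is drawn with a formal negative charge on C6 and a formal positive charge on O9, and O9-C4 rises to a double bond. Two bonds break, one forms, all in the same step.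

You can draw all of that by hand. What you cannot draw is the energy. How high is the saddle point above the ether? And how far does the answer depend on the level that is asked?

You need a convention before any energy is named: the level is B3LYP-D3(BJ)/def2-SVP in the gas phase and the energies are given in electronic energy, unless something else is named; a barrier is counted from the minimum at the reactant end of the path. The saddle point and the minima on both sides of it were optimised at that level, and every other level is a single point on those geometries.

Start with the geometry's own level, where the step has a barrier of 86.9 kcal/mol in electronic energy above the minimum at the reactant end of the path at B3LYP-D3(BJ)/def2-SVP in the gas phase. And what does the step cost between its two ends? The computed answer is a reaction energy in electronic energy between the minima at the two ends of the path at B3LYP-D3(BJ)/def2-SVP in the gas phase that comes to 66.3 kcal/mol.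

Next, take away the dispersion term and keep the basis set. The calculation then finds a barrier of 87.2 kcal/mol in electronic energy above the minimum at the reactant end of the path at B3LYP/def2-SVP//B3LYP-D3(BJ)/def2-SVP in the gas phase. How does that compare? Set against B3LYP-D3(BJ)/def2-SVP, B3LYP/def2-SVP//B3LYP-D3(BJ)/def2-SVP moves the barrier, counted from the minimum at the reactant end of the path, by 0.3 kcal/mol, which counts as about the same, both in electronic energy in the gas phase. For the two ends, this level yields a reaction energy in electronic energy between the minima at the two ends of the path at B3LYP/def2-SVP//B3LYP-D3(BJ)/def2-SVP in the gas phase that comes to 65.1 kcal/mol.

Now the third level in the set. Here the step shows a barrier of 94.8 kcal/mol in electronic energy above the minimum at the reactant end of the path at ωB97M-V/def2-TZVP//B3LYP-D3(BJ)/def2-SVP in the gas phase, and alongside it a reaction energy in electronic energy between the minima at the two ends of the path at ωB97M-V/def2-TZVP//B3LYP-D3(BJ)/def2-SVP in the gas phase that comes to 75.8 kcal/mol. Which way is the shift, and by how much? Set against B3LYP-D3(BJ)/def2-SVP, ωB97M-V/def2-TZVP//B3LYP-D3(BJ)/def2-SVP raises the barrier, counted from the minimum at the reactant end of the path, by 7.8 kcal/mol, both in electronic energy in the gas phase.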